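On the left of `O=[S:7]1(=O)[CH2:4][CH:2]=[C:9](C(F)(F)F)[C@H:8]1c1ccccc1>>O=[S:7]=O.FC(F)(F)/[C:9]([CH:2]=[CH2:4])=[CH:8]\c1ccccc1` a phenyl group sits on C8, a trifluoromethyl group sits on the neighbouring C9, and C4 carries two hydrogens and no other group.

The step drawn here, read from left to right, is a cheletropic loss of sulfur dioxide from a 3-sulfolene to a diene.

The starting molecule has a five-membered ring of one sulfur and four carbons. In order, its ring atoms are S7, C4, C2, C9 and C8, and C8 closes the ring back onto S7. S7 carries two oxygens, each drawn with a double bond, and its two remaining bonds run to C4 and C8. The one carbon-carbon double bond of the ring is C2-C9. C2 carries one hydrogen, and C9 carries the trifluoromethyl group and no hydrogen. C8 carries one hydrogen and the phenyl group, and it is the one stereocentre of the molecule as drawn.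

Two bonds break: C4-S7 and C8-S7. Sulfur is lost from the ring with both of its oxygens, as a molecule of its own. C4-C2 rises to a double bond, C9-C8 rises to a double bond, and C2-C9 drops to a single bond. Every hydrogen stays on the carbon that carried it. The ring is gone, and an open chain of four carbons remains, with two double bonds joined through C2-C9. C4 is now a methylene end, C8 at the other end bears the phenyl group and is no longer a stereocentre, and the trifluoromethyl group stays on the inner carbon C9.

Both barriers count from the reactant at its lowest located minimum, at B3LYP-D3(BJ)/def2-SVP in the gas phase, with geometries and harmonic frequencies of that level; in this class one molecule passes through the saddle point. The energy that vibrations keep at absolute zero, the zero-point energy, differs between starting point and saddle point: that difference is added. 18.5 kcal/mol in electronic energy, 16.6 kcal/mol with zero-point energy: a correction of -1.9 kcal/mol. 488 reactions of the class are counted: their median correction is -2.0 kcal/mol, and four of five run from -2.2 kcal/mol to -1.7 kcal/mol. A margin of 0.3 kcal/mol around the electronic barrier less 2.0 kcal/mol took in at least four in five of these reactions: keep it for a further reaction. For this reaction the median correction gives 16.5 kcal/mol, the computed barrier 16.6 kcal/mol: a gap of 0.1 kcal/mol, inside the margin. On the same geometries the more reliable ωB97M-V/def2-TZVP gives this step an electronic barrier of 32.4 kcal/mol.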